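How high is the barrier when this gold complex closes its ring? The step reads: `[Au+:4]<-1(<-[CH:2]#[C:1]1CN[C:6](=[O:5])C1(c2ccccc2)CCCC1)<-[P:3](C1CCCCC1)(C1CCCCC1)c1c(-c2c(cccc2OC)OC)cccc1>>[Au:4](<-[P:3](c1c(cccc1)-c1c(OC)cccc1OC)(C1CCCCC1)C1CCCCC1)/[CH:2]=[C:1]1\C[NH+]=[C:6](C2(c3ccccc3)CCCC2)[O:5]1`

The step is the closure of a five-membered ring by an amide oxygen on a gold-bound alkyne. An arrow marks a ligand atom that lends electrons to the metal, and neighbouring carbons with arrows are held side-on as one unit. The neural network potential OrbMol v2 gave both geometries and energies. At the start Au4 holds a dimethoxybiphenylyl dicyclohexylphosphine. The alkyne C2-C1 is terminal, with a hydrogen on C2, and C1 leads through a methylene group to the amide nitrogen. That nitrogen bonds to C6, which carries O5 and a cyclopentane carbon that also bears a phenyl group. In the end structure C1, O5, C6, the nitrogen and the methylene carbon share one ring, and gold sits on C2 alongside the phosphine. In the drawing C1-O5 forms, and Au4-C1 breaks. The complex holds a single positive charge overall, and the counterion was left out.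

The forecaster was given the structures, the type of step, the method and a remark on the start, but no number. The forecaster pictured the cationic gold holding the alkyne side-on, with C1 and C2 about equally bound, which polarised C1 toward attack by O5 while gold slipped toward C2 and ended as a sigma-bound vinyl gold. It judged the amide oxygen a good neutral nucleophile and expected the growing positive charge to be shared across O5, C6 and the nitrogen, which pointed to an early, fairly low saddle point. The main cost, it reasoned, lay in bending the alkyne and turning the amide into the reactive conformation within the short tether, and the phenylcyclopentyl group on C6 added a little strain while opening no competing path. The electron-rich phosphine with its dimethoxyaryl flank was taken to steady the metal and make it a little less electrophilic, raising the barrier somewhat, though it also supported the vinyl gold product. The forecaster judged that trading a carbon-carbon pi bond for a carbon-oxygen sigma bond, along with a strong gold-carbon sigma bond and a delocalised oxazolinium-type cation, was clearly downhill, with the acidic, unsolvated nitrogen-hydrogen site limiting the gain. At the saddle point it pictured the bond forming between C1 and O5 as still well above a formed bond, and the hold of gold on C1 as well stretched, the slippage being far advanced.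

OrbMol v2 aims to copy ωB97M-V/def2-TZVPD; a small network trained at that level on similar steps corrected the electronic energies. C2-C1 moves from 1.22 Å through 1.24 Å at the saddle point to 1.31 Å. At the transition state Au4-C2 measures 2.13 Å; it is 2.28 Å in the first minimum and 2.06 Å in the second minimum. The zero is the first minimum, in gas-phase electronic energy. The calculation puts the step at a 13.1 kcal/mol barrier. The barrier is that of a single initial conformer. On the barrier the forecaster gave 11.0 kcal/mol, which is 2.1 kcal/mol too low. The second minimum faces a return barrier of 15.5 kcal/mol. The end lies 2.4 kcal/mol below the start. The guess of -13.0 kcal/mol for the end minus the start lay 10.6 kcal/mol too low. At the saddle point O5-C6 measures 1.23 Å; it is 1.22 Å in the first minimum and 1.29 Å in the second minimum. The angle P3-Au4-C2 is 178° both at the saddle point and in the second minimum. At the saddle point C1-O5 is 2.13 Å, in the second minimum 1.47 Å. The forecast of 2.03 Å for C1-O5 in the transition structure lay 0.10 Å too short. At the saddle point Au4-C1 is 2.67 Å; it is 2.35 Å in the first minimum and 2.99 Å in the second minimum. On Au4-C1 at the saddle the forecaster named 2.60 Å, which is 0.07 Å too short.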